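`CC(C)(C)/[C:7](=[N:5]\C)[N:1]=[N+:9]=[N-:3]`

One bond has to be made here, N5-N3, and none has to be broken outright, as the step is drawn: `CC(C)(C)/[C:7](=[N:5]\C)[N:1]=[N+:9]=[N-:3]>>CC(C)(C)[c:7]1[n:5](C)[n:3][n:9][n:1]1`. What exactly do the two sides contain? The reactant `C/[N:5]=[C:7](/[N:1]=[N+:9]=[N-:3])C(C)(C)C` carries a tert-butyl group on C7, a methyl group on N5 and a chain of three nitrogens, N1, N9 and N3, with N1 joined to C7. N9 bears the formal plus charge and N3 the formal minus charge. N5 and C7 are joined by a double bond, C7 and N1 by a single bond. The product `C[n:5]1[n:3][n:9][n:1][c:7]1C(C)(C)C` has a five-membered ring of one carbon and four nitrogens. Its ring runs C7, N5, N3, N9, N1 and back to C7, and N5 still carries the methyl group, C7 the tert-butyl group.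

The step drawn here, read from left to right, is an azide-tetrazole ring closure.

The new bond joins N5 to N3, the end of the nitrogen chain. Three further pairs stay bonded throughout: C7-N1, N5-C7 and N9-N3. By bond order is meant the Wiberg bond order in the IAO basis, by charge the IAO charge. In those terms C7-N1 goes up in order, while N5-C7 and N9-N3 go down.

A drawing settles connections and formal charges. It leaves open every height and every distance along the way. So what has to be known? How high does the path reach on its way to the ring? Where among the bond changes does the transition state lie? In how many stages do the bonds change? And where does the ring stand in energy against the open chain?

Those answers need a calculation. The level is B3LYP-D3(BJ)/def2-SVP in the gas phase and the energies are given in electronic energy, unless something else is named; a barrier is counted from the minimum at the reactant end of the path. The pair to watch is N5 and N3, the two ends of the new bond. At 3% of the stretch of the path in which the bonds change the electronic energy at B3LYP-D3(BJ)/def2-SVP in the gas phase is 9.3 kcal/mol above the minimum at the reactant end of the path, with N5-N3 at 2.51 Å (bond order 0.12).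

How high is the crest of the path? The climb comes out as an 11.7 kcal/mol barrier in electronic energy above the minimum at the reactant end of the path at B3LYP-D3(BJ)/def2-SVP in the gas phase. Beside it stands a 12.2 kcal/mol barrier in electronic energy above the minimum at the reactant end of the path at ωB97M-V/def2-TZVP//B3LYP-D3(BJ)/def2-SVP in the gas phase.

Where does that crest lie among the bond changes? The transition state lies at 30% of the stretch of the path in which the bonds change. What does that position amount to? Judged by how far the bond changes have come, the transition state is early. And how many stages are there? Along the path the bonds change in one stage.

A sceptic also wants a mark for the new bond itself: where on the stretch does it reach its midway point? N5-N3 is half changed at 59% of the stretch of the path in which the bonds change.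

The next place to look at lies beyond that mark, with the same pair of atoms in view. At 73% of the stretch of the path in which the bonds change the electronic energy at B3LYP-D3(BJ)/def2-SVP in the gas phase is 1.1 kcal/mol above the minimum at the reactant end of the path, with N5-N3 at 1.73 Å (bond order 0.81). At 73% of that stretch the path is not yet at its end: the energy there lies 21.4 kcal/mol above the minimum at the product end of the path. The calculation gives a reaction energy of -20.3 kcal/mol in electronic energy between the minima at the two ends of the path at B3LYP-D3(BJ)/def2-SVP in the gas phase.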